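In the reactant `C[S@@:3](=O)[O:4][CH2:9][C:2](c1ccccc1)=[CH2:5]`, the sulfur S3 carries a methyl group and a doubly bonded oxygen beside the singly bonded O4, and O4 is joined to the methylene carbon C9. C9 is attached to C2, which bears a phenyl group and is double-bonded to the methylene carbon C5. The product is `C[S@:3](=O)([CH2:5][C:2](c1ccccc1)=[CH2:9])=[O:4]`. As drawn, from left to right, this step is a [2,3] rearrangement of an allyl sulfinate to an allyl sulfone. C5-S3 forms, joining the sulfur to the methylene end of the alkene. C9-O4 breaks, and in the product O4 is bonded to S3 alone. O4-S3 rises to a double bond, and the sulfur then carries two doubly bonded oxygens, the methyl group and C5. Within the three-carbon chain, C5-C2 drops to a single bond and C2-C9 rises to a double bond, and C9 becomes the methylene end of the new alkene. At the saddle point the reacting atoms form a ring of five atoms. The geometries are those optimised in the gas phase, and a solvent model enters by single-point energies on them; a barrier is counted from the reactant at its lowest located minimum; the barriers told here are electronic energies, all at B3LYP-D3(BJ)/def2-SVP. This step's barrier stands at 36.1 kcal/mol in the gas phase and at 32.2 kcal/mol in a conductor-like polarizable continuum model of acetonitrile, a shift of -3.9 kcal/mol with the change of medium. Taking the 96 counted steps of the class together, the barrier shifts by a median of -3.2 kcal/mol, in eight of ten steps by -4.4 kcal/mol to -2.5 kcal/mol; this step, itself counted, lies within that span. Where a further step of this class comes in, the class's rule gives that step's barrier in the conductor-like model of acetonitrile as the one in the gas phase less 3.2 kcal/mol; the margin on that is 1.2 kcal/mol, the span's greatest distance from the median; no error of a continuum model is in that margin, only the spread of the shift. This step's barrier by the rule is 36.1 kcal/mol less 3.2 kcal/mol, which is 32.9 kcal/mol; the calculation in the conductor-like model of acetonitrile gives 32.2 kcal/mol, so that 0.7 kcal/mol lies between the two, inside the margin; with nothing taken off the gap would be 3.9 kcal/mol.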